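What happens in the step `[CH:8]#[N+:9][NH-:7].COC[C:4](C)=[CH2:1]>>COC[C@:4]1(C)[NH:7][N:9]=[CH:8][CH2:1]1`, and how high is its barrier?

Look for the ring of atoms in which the bonds change: at the saddle point the reacting atoms C8, N9, N7, C4 and C1 form a ring of five. As drawn, from left to right, this step is a 1,3-dipolar cycloaddition of a nitrile imine to an alkene.

Let us take the two molecules one at a time. The nitrile imine is `[CH:8]#[N+:9][NH-:7]`, a chain of three heavy atoms. C8, at one end, bears one hydrogen and is joined to N9 by a triple bond. N9 carries the positive formal charge and is joined to N7 by a single bond. N7, at the other end, bears one hydrogen and carries the negative formal charge.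

The alkene is `COC[C:4](C)=[CH2:1]`. Its double bond joins C1 and C4. C1 is a methylene end with two hydrogens. C4 bears a methyl group and a methoxymethyl group, and the bonds inside these two groups stay as drawn.

Now the changes. Two new bonds form, each between an end of the chain and an end of the double bond: C8-C1 joins the carbon end of the nitrile imine to the methylene end, and N7-C4 joins the nitrogen end to the carbon with the two groups. C1-C4 drops to a single bond. C8-N9, a triple bond in the nitrile imine, is a double bond in the product. N9-N7 is drawn as a single bond on both sides.

What is new in `COC[C@:4]1(C)[NH:7][N:9]=[CH:8][CH2:1]1` is a five-membered ring of C4, N7, N9, C8 and C1. C4 now bears N7 as well as C1 and its two groups, and it is drawn with a defined configuration. N7 keeps its hydrogen, and neither N7 nor N9 carries a formal charge.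

Both barriers count from the separated molecules, at B3LYP-D3(BJ)/def2-SVP in the gas phase, with geometries and harmonic frequencies of that level; in this class two molecules meet at the saddle point. Vibrations keep half a quantum each even at absolute zero: the zero-point energy; its change on the way to the saddle point goes into the barrier. In electronic energy 4.7 kcal/mol, with zero-point energy 5.9 kcal/mol: this reaction's correction comes to +1.2 kcal/mol. 176 reactions of the class are counted: their median correction is +1.4 kcal/mol, and four of five run from +0.8 kcal/mol to +1.6 kcal/mol. For a further reaction of the class: its electronic barrier plus 1.4 kcal/mol, margin 0.6 kcal/mol: enough in at least four of five counted reactions. This reaction's own sum, 6.1 kcal/mol, misses the computed 5.9 kcal/mol by 0.2 kcal/mol: inside the margin.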